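Start with what sits on the reacting atoms. In `CC[N+:9](=[CH2:3])[O-:7]` the carbon end C3 is a bare methylene, N9 carries an ethyl group and a formal positive charge, and O7 carries the negative one. In `C[C:4]#[C:2]Br` the triple bond has bromine on C2 and a methyl group on C4. C3-C2 forms and O7-C4 forms, and the outcome is `CCN1CC(Br)=C(C)O1`, where bromine and methyl stand on the ring double bond. The reacting atoms form a ring of five at the transition state.

The forecaster reasoned that bending a straight alkyne has a price, so the climb should sit somewhat above that of a related alkene. It expected a strong release of energy, because two pi bonds would be traded for two sigma bonds.

To talk about heights a convention is needed: barriers are counted from the separated molecules; unless something else is named they are given in electronic energy, in the gas phase, at ωB97M-V/def2-TZVP//B3LYP-D3(BJ)/def2-SVP. On that footing the calculation finds a barrier of 12.3 kcal/mol in electronic energy above the separated molecules at ωB97M-V/def2-TZVP//B3LYP-D3(BJ)/def2-SVP in the gas phase. The blind forecast of 15.5 kcal/mol for the barrier in electronic energy above the separated molecules at ωB97M-V/def2-TZVP//B3LYP-D3(BJ)/def2-SVP in the gas phase came out 3.2 kcal/mol too high. For the overall change from the two reactants to the ring the computed value is a -56.5 kcal/mol reaction energy in electronic energy between the separate, relaxed molecules of the two sides at ωB97M-V/def2-TZVP//B3LYP-D3(BJ)/def2-SVP in the gas phase. On this second quantity, the blind forecast of -42.0 kcal/mol for the reaction energy in electronic energy between the separate, relaxed molecules of the two sides at ωB97M-V/def2-TZVP//B3LYP-D3(BJ)/def2-SVP in the gas phase came out 14.5 kcal/mol too high.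

The same saddle point can be quoted in other kinds of energy. With vibrations at rest included, going from electronic energy to electronic energy with zero-point energy at B3LYP-D3(BJ)/def2-SVP in the gas phase raises the barrier, counted from the separated molecules, by 1.2 kcal/mol. One step on, going from electronic energy to enthalpy at B3LYP-D3(BJ)/def2-SVP in the gas phase moves the barrier, counted from the separated molecules, by 0.7 kcal/mol, which counts as about the same. The free energy is the next kind, and here the result is a barrier of 24.8 kcal/mol in free energy (harmonic, 1 atm) above the separated molecules at ωB97M-V/def2-TZVP//B3LYP-D3(BJ)/def2-SVP in the gas phase. With the soft vibrations treated differently it becomes a barrier of 25.3 kcal/mol in free energy (low modes after Grimme, 1 atm) above the separated molecules at ωB97M-V/def2-TZVP//B3LYP-D3(BJ)/def2-SVP in the gas phase. The standard state of a free energy says at which pressure or concentration every species is taken, and for dissolved species the usual choice is a concentration of one mole per litre. Quoted for that concentration, the number is a barrier of 22.9 kcal/mol in free energy (harmonic, 1 M) above the separated molecules at ωB97M-V/def2-TZVP//B3LYP-D3(BJ)/def2-SVP in the gas phase.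

Then there is the question of where the count starts. The two molecules can first settle into a complex, and from there one obtains a barrier of 17.8 kcal/mol in electronic energy above the complex of the two partners at ωB97M-V/def2-TZVP//B3LYP-D3(BJ)/def2-SVP in the gas phase. For the free energy from that same starting point the calculation has a barrier of 21.3 kcal/mol in free energy (harmonic, 1 atm) above the complex of the two partners at ωB97M-V/def2-TZVP//B3LYP-D3(BJ)/def2-SVP in the gas phase.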